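Student: How high is the barrier of this step, and how far does the number differ from level to level?

Tutor: Start with the drawing, `Br[C:6]([CH:2]=[CH2:5])=[CH2:4].C/[CH:8]=[CH:9]/C=O>>C[C@@H:8]1[CH2:4][C:6](Br)=[CH:2][CH2:5][C@H:9]1C=O`. In `[CH2:5]=[CH:2][C:6](=[CH2:4])Br` the bromine sits on C6, which is double-bonded to the methylene end C4 and singly bonded to C2. C2 is in turn double-bonded to the other methylene end, C5. In `C/[CH:8]=[CH:9]/C=O` the double bond joins C8, which bears a methyl group, to C9, which bears the formyl group.

Two bonds form, C5-C9 and C4-C8, and they close a ring of six carbons in the product `C[C@@H:8]1[CH2:4][C:6](Br)=[CH:2][CH2:5][C@H:9]1C=O`. C5-C2, C6-C4 and C9-C8 each drop to a single bond, and C2-C6 rises to a double bond. The bromine stays on C6, the methyl group on C8 and the formyl group on C9.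

The step drawn here, read from left to right, is a Diels-Alder reaction.

The saddle point and the minima on both sides were optimised at B3LYP-D3(BJ)/def2-SVP, and every other level here is a single point on those geometries. At the saddle point the reacting atoms form a ring of six atoms. Its shape is exo, with the formyl group as the reference, and s-cis.

How high does this saddle point stand, and what energy separates the two sides of the step? The setting, unless another is named: electronic energy, B3LYP-D3(BJ)/def2-SVP, the gas phase, with a barrier measured from the separated molecules. The calculation gives a barrier of 11.3 kcal/mol at B3LYP-D3(BJ)/def2-SVP in the gas phase, in electronic energy, above the separated molecules. Between the two sides of the step it finds a -42.9 kcal/mol reaction energy at B3LYP-D3(BJ)/def2-SVP in the gas phase, in electronic energy, between the separate, relaxed molecules of the two sides.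

Now keep those geometries and change the level. What does PBE0-D3(BJ)/def2-SVP make of the saddle point? Its single points yield a barrier of 9.5 kcal/mol at PBE0-D3(BJ)/def2-SVP//B3LYP-D3(BJ)/def2-SVP in the gas phase, in electronic energy, above the separated molecules, and for the step as a whole they yield a -53.2 kcal/mol reaction energy at PBE0-D3(BJ)/def2-SVP//B3LYP-D3(BJ)/def2-SVP in the gas phase, in electronic energy, between the separate, relaxed molecules of the two sides. Set against the geometry's own level, from B3LYP-D3(BJ)/def2-SVP to PBE0-D3(BJ)/def2-SVP//B3LYP-D3(BJ)/def2-SVP the barrier, counted from the separated molecules, falls by 1.8 kcal/mol; both barriers are in electronic energy in the gas phase.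

And what comes from ωB97X-D/def2-SVP? Here the saddle point stands at a barrier of 15.1 kcal/mol at ωB97X-D/def2-SVP//B3LYP-D3(BJ)/def2-SVP in the gas phase, in electronic energy, above the separated molecules, and the two sides of the step differ by a -51.3 kcal/mol reaction energy at ωB97X-D/def2-SVP//B3LYP-D3(BJ)/def2-SVP in the gas phase, in electronic energy, between the separate, relaxed molecules of the two sides. Against the same reference, from B3LYP-D3(BJ)/def2-SVP to ωB97X-D/def2-SVP//B3LYP-D3(BJ)/def2-SVP the barrier, counted from the separated molecules, rises by 3.8 kcal/mol; both barriers are in electronic energy in the gas phase. Outside that comparison, ωB97M-V/def2-TZVP, which benchmarks usually find more accurate, gives this step a barrier of 18.6 kcal/mol and a reaction energy of -44.0 kcal/mol on the same geometries.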